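What has to be made and broken in `COC(=O)[C@@H]1C[C@@H:9]2[CH:4]=[C:8](C(=O)OC)[C@H:1]1[O:3][C:6]2=O>>COC(=O)[C@@H]1C[CH:9]=[CH:4][C:8](C(=O)OC)=[CH:1]1.O=[C:6]=[O:3]`?

The two bonds to break are C9-C6 and C1-O3. The step drawn here, read from left to right, is a retro-Diels-Alder loss of carbon dioxide from the bicyclic adduct of a 2-pyrone and an alkene.

Start on the left. The reactant is built on a six-membered carbon ring holding one carbon-carbon double bond, and a lactone bridge of two atoms spans that ring. C1 and C9 are the bridgehead carbons, and each bears one hydrogen. C1 carries the bridge oxygen O3, and C9 carries the carbonyl carbon C6, which joins O3 to complete the cyclic ester. Going round the ring from C1, the next carbon bears a hydrogen and a methyl ester group, and a methylene carbon then links it to C9. From C9 the ring continues to C4, which bears a hydrogen, and on to C8, which bears the second methyl ester group and closes back to C1.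

Now the right side, which holds two separate molecules. One is carbon dioxide, made of C6, O3 and the carbonyl oxygen of the bridge. The other is a cyclohexadiene carrying two methyl ester groups.

Every change beyond the two breaks is a change of bond order between atoms already joined. O3-C6 rises to a double bond. In the ring, C9-C4 rises to a double bond and C8-C1 rises to a double bond, while C4-C8 drops to a single bond. The ester group on C8 now stands on a carbon of the diene.

One set of geometries, optimised at B3LYP-D3(BJ)/def2-SVP, serves both levels; the comparison is of electronic energies in the gas phase; by reaction energy is meant the difference between the separate, relaxed molecules of the two sides. At B3LYP-D3(BJ)/def2-SVP this step's reaction energy is 0.1 kcal/mol; at ωB97M-V/def2-TZVP it is 0.6 kcal/mol, a shift of +0.5 kcal/mol. Over 384 counted steps of this class, the same change of level shifts the reaction energy by +1.5 kcal/mol in the median, by +0.7 kcal/mol to +2.7 kcal/mol in eight of ten; this step, one of those counted, lies under that span. As to a further step of the class, add 1.5 kcal/mol to its reaction energy at B3LYP-D3(BJ)/def2-SVP to estimate the one at ωB97M-V/def2-TZVP, give or take 1.2 kcal/mol, that span's farthest reach from its median; such a margin covers the move from one level to the other and says nothing of the error left at the second. Worked on this step, 0.1 kcal/mol plus 1.5 kcal/mol makes 1.6 kcal/mol, against 0.6 kcal/mol at ωB97M-V/def2-TZVP; 1.0 kcal/mol apart, inside the margin; since the margin is the span's longer side, a step beyond the end nearer the median can still lie inside it.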